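On seeing `C=C(C[CH:2]([CH3:7])[OH:8])[C:9](N)=[O:6]` drawn beside `[CH2:7]=[CH:2]CC(=C)[C:9](N)([OH:6])[OH:8]`, the forecaster thought of a group transfer that would run in one sweep around a ring of the reacting atoms. The drawn change is plain enough. The hydroxyl oxygen O8 leaves C2 and goes to the amide carbon C9, and H7 leaves the methyl carbon C7 and goes to the carbonyl oxygen O6. With labels the step reads `C=C(C[CH:2]([OH:8])[CH3:7])[C:9](N)=[O:6]>>C=C(C[CH:2]=[CH2:7])[C:9](N)([OH:6])[OH:8]`.

What should such a step cost? The forecaster reasoned that the amide would give up the stabilisation its nitrogen lends to the carbonyl group once C9 became tetrahedral. It reasoned that the conjugation with the neighbouring alkene would go the same way. The forecaster argued that a strong carbon-oxygen single bond and an unactivated bond from the methyl carbon to hydrogen would both have to be paid for, and that an alkene and a new hydroxyl group should be a poor return. With no catalyst at hand, the barrier was expected to be very high.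

Where on the path should the saddle point lie? The forecaster judged that the product would be the less stable side. The transition state was therefore expected to be late and to look like the product. The bond from C7 to H7 should then be stretched a good way, and the forecaster pictured the new contact from O6 to H7 as already fairly short.

Now the calculation, beginning with the geometry. The reacting atoms form a ring of six at the saddle point. In the optimised structures C7-H7 starts from a C7-H7 distance of 1.10 Å at the reactant end of the path and reaches a C7-H7 distance of 1.46 Å at the transition state. On this bond, the forecast of 1.40 Å for C7-H7 is 0.06 Å shorter than the calculated value and counts as a hit.

The partner of that bond is O6-H7. The optimised saddle point has an O6-H7 distance of 1.18 Å, on the way to an O6-H7 distance of 0.97 Å at the product end of the path. The blind forecast of 1.22 Å for O6-H7 at the transition state is 0.04 Å longer than the calculated value and counts as a hit.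

What of the two bonds to O8? The same structure shows a C2-O8 distance of 1.89 Å and a C9-O8 distance of 1.87 Å.

How far has each bond come? A convention is needed here: the bond orders are of Wiberg's kind, in the IAO basis and the charges are IAO charges, at B3LYP-D3(BJ)/def2-SVP. By that count, C7-H7 stands at 62% of its change in bond order at the transition state, and O6-H7 stands at 57% of its change in bond order. For the bonds to O8, C2-O8 stands at 54% of its change in bond order, and C9-O8 stands at 45% of its change in bond order. Over the set, the four forming and breaking bonds have made 54% of their change in bond order on average, and the calculation adds a synchronicity of 0.94 at the transition state. The path has a single stage. Concerning the place of the saddle point on the path, the blind forecast that the transition state would be late does not hold: the saddle point is central.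

How high is the climb? For the energies, the level is ωB97M-V/def2-TZVP//B3LYP-D3(BJ)/def2-SVP in the gas phase and the energies are given in electronic energy, unless something else is named; a barrier is counted from the minimum at the reactant end of the path. Between the two ends the calculation gives a reaction energy in electronic energy between the minima at the two ends of the path at ωB97M-V/def2-TZVP//B3LYP-D3(BJ)/def2-SVP in the gas phase that comes to 25.9 kcal/mol. At the top of the path stands a barrier in electronic energy above the minimum at the reactant end of the path at ωB97M-V/def2-TZVP//B3LYP-D3(BJ)/def2-SVP in the gas phase that comes to 76.1 kcal/mol. Set against that number, the blind forecast of 68.0 kcal/mol for the barrier in electronic energy above the minimum at the reactant end of the path at ωB97M-V/def2-TZVP//B3LYP-D3(BJ)/def2-SVP in the gas phase lies 8.1 kcal/mol under the calculated value.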